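What is the barrier of the step `COc1cccc([C:6](=[O:7])[CH2:4][SiH:9](C)C)c1>>COc1cccc([C:6]([O:7][SiH:9](C)C)=[CH2:4])c1`, and on what does its number depend?

In the reactant, C4 is a methylene carbon between the carbonyl carbon C6 and the silicon atom Si9. Si9 carries two methyl groups and a hydrogen. C6 carries O7 and a benzene ring with a methoxy group in the meta position. As drawn, from left to right, this step is a 1,3-shift of a silyl group from carbon to oxygen. Si9-O7 forms and Si9-C4 breaks. C6-O7 drops to a single bond and C4-C6 rises to a double bond.

The forecaster pictured silicon bridging carbon and oxygen at the transition state. The forecaster reasoned that silicon would have to stretch a strong silicon-carbon bond before the silicon-oxygen bond had developed. It expected that stretching to fix the height of the barrier. The forecaster argued that exchanging the silicon-carbon bond for a silicon-oxygen bond should pay because silicon should bind oxygen much more strongly than carbon. Turning the carbonyl double bond into a carbon-carbon double bond should cost energy. Conjugation of the new double bond with the aryl ring should add to the gain. The forecaster concluded that the balance should favour the product.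

Now for the height of the climb. Unless something else is named, an energy here is an electronic energy at ωB97M-V/def2-TZVP on geometries from B3LYP-D3(BJ)/def2-SVP in the gas phase, and a barrier is counted from the reactant at its lowest located minimum. The calculation gives a barrier of 28.9 kcal/mol in electronic energy above the reactant at its lowest located minimum at ωB97M-V/def2-TZVP//B3LYP-D3(BJ)/def2-SVP in the gas phase. The blind forecast of 30.0 kcal/mol for the barrier in electronic energy above the reactant at its lowest located minimum at ωB97M-V/def2-TZVP//B3LYP-D3(BJ)/def2-SVP in the gas phase came out 1.1 kcal/mol too high, which counts as a hit.

The zero-point energy is the first term to include, and this brings a barrier of 27.8 kcal/mol in electronic energy with zero-point energy above the reactant at its lowest located minimum at ωB97M-V/def2-TZVP//B3LYP-D3(BJ)/def2-SVP in the gas phase. Going from electronic energy to electronic energy with zero-point energy at B3LYP-D3(BJ)/def2-SVP in the gas phase lowers the barrier, counted from the reactant at its lowest located minimum, by 1.1 kcal/mol. The thermal terms of the enthalpy come next, with a barrier of 27.5 kcal/mol in enthalpy above the reactant at its lowest located minimum at ωB97M-V/def2-TZVP//B3LYP-D3(BJ)/def2-SVP in the gas phase. Going from electronic energy to enthalpy at B3LYP-D3(BJ)/def2-SVP in the gas phase lowers the barrier, counted from the reactant at its lowest located minimum, by 1.4 kcal/mol. The free energy stands at a barrier of 29.2 kcal/mol in free energy (harmonic, 1 atm) above the reactant at its lowest located minimum at ωB97M-V/def2-TZVP//B3LYP-D3(BJ)/def2-SVP in the gas phase. Going from electronic energy to free energy (harmonic, 1 atm) at B3LYP-D3(BJ)/def2-SVP in the gas phase moves the barrier, counted from the reactant at its lowest located minimum, by 0.3 kcal/mol, which counts as about the same. The treatment of the low modes yields a barrier of 28.6 kcal/mol in free energy (low modes after Grimme, 1 atm) above the reactant at its lowest located minimum at ωB97M-V/def2-TZVP//B3LYP-D3(BJ)/def2-SVP in the gas phase. Going from electronic energy to free energy (low modes after Grimme, 1 atm) at B3LYP-D3(BJ)/def2-SVP in the gas phase moves the barrier, counted from the reactant at its lowest located minimum, by 0.3 kcal/mol, which counts as about the same.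

The standard state of a free energy for a dissolved species is the reference concentration at which that species is taken, in place of the reference pressure of a gas. On that footing the two free energies read a barrier of 29.2 kcal/mol in free energy (harmonic, 1 M) above the reactant at its lowest located minimum at ωB97M-V/def2-TZVP//B3LYP-D3(BJ)/def2-SVP in the gas phase and a barrier of 28.6 kcal/mol in free energy (low modes after Grimme, 1 M) above the reactant at its lowest located minimum at ωB97M-V/def2-TZVP//B3LYP-D3(BJ)/def2-SVP in the gas phase.

The count can also start somewhere else. Taking the minimum at the reactant end of the path as the zero, the step has a barrier of 28.4 kcal/mol in electronic energy above the minimum at the reactant end of the path at ωB97M-V/def2-TZVP//B3LYP-D3(BJ)/def2-SVP in the gas phase.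

The step leads on to the product. The path closes with a -7.9 kcal/mol reaction energy in electronic energy between the minima at the two ends of the path at ωB97M-V/def2-TZVP//B3LYP-D3(BJ)/def2-SVP in the gas phase. The same path shows a -5.5 kcal/mol reaction energy in electronic energy between the minima at the two ends of the path at B3LYP-D3(BJ)/def2-SVP in the gas phase. The two sides also have a -7.6 kcal/mol reaction energy in electronic energy between the separate, relaxed molecules of the two sides at ωB97M-V/def2-TZVP//B3LYP-D3(BJ)/def2-SVP in the gas phase. The blind forecast of -11.0 kcal/mol for the reaction energy in electronic energy between the separate, relaxed molecules of the two sides at ωB97M-V/def2-TZVP//B3LYP-D3(BJ)/def2-SVP in the gas phase came out 3.4 kcal/mol too low.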